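A: How much does the barrier of `COC[Se:3]C.CC(C)[C:5](=[O:9])[O:2][OH:6]>>COC[Se@:3](C)=[O:6].CC(C)[C:5]([OH:9])=[O:2]` depend on the level of theory?

B: Let us start with the bonds. Se3-O6 and H6-O9 are the new bonds, while O6-H6 and O6-O2 break. O6 passes from O2 to Se3, and H6 passes from O6 to O9. In the acid part, C5-O9 drops to a single bond and O2-C5 rises to a double bond. The step drawn here, read from left to right, is an oxidation of a selenide to the selenoxide by a peracid.

The saddle point of this step and the minima on both sides were optimised at B3LYP-D3(BJ)/def2-SVP. Every other level you will meet is a single point on those geometries. Two questions come with that. What does a change of basis set do to the barrier of this step? What does a change of functional do to it?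

Energies are given in electronic energy at B3LYP-D3(BJ)/def2-SVP in the gas phase and a barrier is counted from the separated molecules, unless something else is named.

Take the basis set alone as the opening case: in electronic energy in the gas phase, the change from B3LYP-D3(BJ)/def2-SVP to B3LYP-D3(BJ)/def2-TZVP//B3LYP-D3(BJ)/def2-SVP raises the barrier, counted from the separated molecules, by 1.7 kcal/mol. Now change the functional and return to the starting basis set: in electronic energy in the gas phase, the change from B3LYP-D3(BJ)/def2-SVP to PBE0-D3(BJ)/def2-SVP//B3LYP-D3(BJ)/def2-SVP raises the barrier, counted from the separated molecules, by 4.4 kcal/mol. Keep that new functional and change the basis set as well: in electronic energy in the gas phase, the change from B3LYP-D3(BJ)/def2-SVP to PBE0-D3(BJ)/def2-TZVP//B3LYP-D3(BJ)/def2-SVP raises the barrier, counted from the separated molecules, by 6.1 kcal/mol. A third functional comes next, on the starting basis set: in electronic energy in the gas phase, the change from B3LYP-D3(BJ)/def2-SVP to ωB97X-D/def2-SVP//B3LYP-D3(BJ)/def2-SVP raises the barrier, counted from the separated molecules, by 10.7 kcal/mol. The last level brings a fourth functional and a basis set of its own: in electronic energy in the gas phase, the change from B3LYP-D3(BJ)/def2-SVP to M06-2X/6-31G(d)//B3LYP-D3(BJ)/def2-SVP raises the barrier, counted from the separated molecules, by 12.9 kcal/mol.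

How high, then, is the barrier at each level? The level of the geometry gives the step a 2.7 kcal/mol barrier at B3LYP-D3(BJ)/def2-SVP in the gas phase, in electronic energy, above the separated molecules. With the basis set changed, the calculation has a 4.4 kcal/mol barrier at B3LYP-D3(BJ)/def2-TZVP//B3LYP-D3(BJ)/def2-SVP in the gas phase, in electronic energy, above the separated molecules. The second functional brings a 7.1 kcal/mol barrier at PBE0-D3(BJ)/def2-SVP//B3LYP-D3(BJ)/def2-SVP in the gas phase, in electronic energy, above the separated molecules. Its partner level brings an 8.8 kcal/mol barrier at PBE0-D3(BJ)/def2-TZVP//B3LYP-D3(BJ)/def2-SVP in the gas phase, in electronic energy, above the separated molecules. The third functional gives a 13.4 kcal/mol barrier at ωB97X-D/def2-SVP//B3LYP-D3(BJ)/def2-SVP in the gas phase, in electronic energy, above the separated molecules. The last level gives a 15.6 kcal/mol barrier at M06-2X/6-31G(d)//B3LYP-D3(BJ)/def2-SVP in the gas phase, in electronic energy, above the separated molecules.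

Now the energy of the whole step, in the same order of levels. The opening pair of levels has a -22.7 kcal/mol reaction energy at B3LYP-D3(BJ)/def2-SVP in the gas phase, in electronic energy, between the separate, relaxed molecules of the two sides and a -29.4 kcal/mol reaction energy at B3LYP-D3(BJ)/def2-TZVP//B3LYP-D3(BJ)/def2-SVP in the gas phase, in electronic energy, between the separate, relaxed molecules of the two sides. The next pair has a -22.4 kcal/mol reaction energy at PBE0-D3(BJ)/def2-SVP//B3LYP-D3(BJ)/def2-SVP in the gas phase, in electronic energy, between the separate, relaxed molecules of the two sides and a -28.6 kcal/mol reaction energy at PBE0-D3(BJ)/def2-TZVP//B3LYP-D3(BJ)/def2-SVP in the gas phase, in electronic energy, between the separate, relaxed molecules of the two sides. The closing pair has a -22.3 kcal/mol reaction energy at ωB97X-D/def2-SVP//B3LYP-D3(BJ)/def2-SVP in the gas phase, in electronic energy, between the separate, relaxed molecules of the two sides and a -18.7 kcal/mol reaction energy at M06-2X/6-31G(d)//B3LYP-D3(BJ)/def2-SVP in the gas phase, in electronic energy, between the separate, relaxed molecules of the two sides.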